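The forecaster could see the two structures and the bonds that change, and it could see no number of the calculation. The step as drawn is `C[C:7](=[CH:6]/[CH3:5])/[CH:2]=[CH:1]/c1ccccc1>>C/[C:7]([CH:6]=[CH2:5])=[CH:2]/[CH2:1]c1ccccc1`. Read from the drawing, the carbons C5, C6, C7, C2 and C1 form an open chain. C5 is a methyl end and carries H5. C6-C7 and C2-C1 are the double bonds of the chain, and C7 carries a further methyl group. C1 is the other end of the chain and carries a phenyl ring. In the product the former H5 sits on C1, which now stands between the ring and C2. H5-C5 breaks and H5-C1 forms. C5-C6 rises to a double bond and so does C7-C2, while C6-C7 drops to a single bond and so does C2-C1. The ring itself stays as drawn, and C5 and C6 end up as a vinyl group on C7.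

The step drawn here, read from left to right, is a [1,5]-sigmatropic hydrogen shift.

The forecaster reasoned that H5 would be shared between C5 and C1 at the transition state, and it expected the double bonds to shift along the chain. It judged that the methyl group on C7 would have little effect on the barrier. It reasoned that the phenyl ring on C1 would matter more. The forecaster argued that the ring would lose its conjugation with C2-C1 in the product, and it expected the step to be somewhat uphill for that reason. The forecaster inferred that the forming H5-C1 bond should be somewhat shorter than the breaking H5-C5 bond at the transition state. It thought that the ring could help the transition state through benzylic character at C1, so it expected the barrier to stay near that of the same chain without the substituents. The forecaster concluded that the transition state would be central.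

Now to the calculation, with the two bonds to H5 as the place to begin. For scale, the path has an H5-C5 distance of 1.10 Å at the reactant end of the path and an H5-C1 distance of 1.10 Å at the product end of the path. Turning to the transition state, the forming bond comes with an H5-C1 distance of 1.42 Å at the transition state. The forecast of 1.40 Å for H5-C1 turned out 0.02 Å too short, which counts as a hit. On the other side of the hydrogen, the breaking bond comes with an H5-C5 distance of 1.44 Å. The forecast of 1.46 Å for H5-C5 turned out 0.02 Å too long, which counts as a hit.

Charges are IAO charges and bond orders are Wiberg bond orders in the IAO basis, at B3LYP-D3(BJ)/def2-SVP. Bond orders show how far each bond has come. The two bonds to H5 carry an H5-C1 bond order of 0.46 at the transition state and an H5-C5 bond order of 0.45. H5-C1 has covered 50% of the way to its product bond order, and H5-C5 has covered 54% of the way to its product bond order. On average the two forming and breaking bonds stand at 52% of their change in bond order. Concerning the look of the transition state, the blind forecast that the transition state would be central holds: the transition state is central. At the transition state, H5-C5 and H5-C1 are about equally far along, and the step has a synchronicity of 0.96 at the transition state. The path runs in one stage.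

The carbon chain carries a C5-C6 bond order of 1.41 at the transition state and a C7-C2 bond order of 1.47. Its other two links have a C6-C7 bond order of 1.39 and a C2-C1 bond order of 1.30.

Charges come next, with C5 with a charge of -0.39 e at the reactant end of the path and C5 with a charge of -0.34 e at the transition state. At the other end of the chain stands C1 with a charge of -0.13 e at the reactant end of the path beside C1 with a charge of -0.20 e at the transition state. The migrating atom appears as H5 with a charge of 0.14 e at the reactant end of the path and H5 with a charge of 0.15 e at the transition state.

What remains is the cost of the step. Unless something else is named, an energy here is an electronic energy with zero-point energy at PBE0-D3(BJ)/def2-TZVP on geometries from B3LYP-D3(BJ)/def2-SVP in the gas phase and a barrier is counted from the reactant at its lowest located minimum. The calculation gives a reaction energy that comes to 6.7 kcal/mol in electronic energy with zero-point energy between the reactant and the product, each at its lowest located minimum at PBE0-D3(BJ)/def2-TZVP//B3LYP-D3(BJ)/def2-SVP in the gas phase. For the climb itself it arrives at a barrier that comes to 33.6 kcal/mol in electronic energy with zero-point energy above the reactant at its lowest located minimum at PBE0-D3(BJ)/def2-TZVP//B3LYP-D3(BJ)/def2-SVP in the gas phase. The blind forecast of 36.0 kcal/mol for the barrier in electronic energy with zero-point energy above the reactant at its lowest located minimum at PBE0-D3(BJ)/def2-TZVP//B3LYP-D3(BJ)/def2-SVP in the gas phase turned out 2.4 kcal/mol too high.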